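On the board we have two separate molecules, an alkene with two methyl groups on one end and a methylene at the other, and formamide with its amino group on the carbonyl carbon: `C[C:6](C)=[CH2:5].N[CH:7]=[O:2]>>C[C:6]1(C)[O:2][CH:7](N)[CH2:5]1`. On the product side stands a ring of four atoms, an oxetane that carries the amino group. Two bonds form, C5-C7 and C6-O2. In the calculation, at the reactant end of the path the two partners lie side by side in one complex.

Reactant end of the path, transition state, product end: in that order, the Wiberg orders (IAO basis, at B3LYP-D3(BJ)/def2-SVP) of the bonds that change: C5-C7 0.00, 0.45, 0.96; C6-O2 0.00, 0.35, 0.91; C6-C5 1.90, 1.23, 0.98; C7-O2 1.74, 1.21, 0.92.

The synchronicity at the transition state is 0.89: it is counted only over the bonds that form or break (C5-C7 and C6-O2), not over those that only change their order, and 1 would mean that all of them have gone through the same share of their change in bond order.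

Again reactant end, transition state, product end of the path: the labelled atoms' IAO charges, at B3LYP-D3(BJ)/def2-SVP, in e: C5 -0.34, -0.46, -0.30; C6 0.06, 0.25, 0.25; O2 -0.48, -0.59, -0.44; C7 0.33, 0.32, 0.21.

C5 is the methylene end of the alkene and O2 is the carbonyl oxygen of formamide; each of them ends up bonded to an atom of the other molecule. For these two atoms, at the transition state C5 is more negative than at the reactant end of the path, by 0.12 e, and than at the product end, by 0.16 e; at the transition state O2 is more negative than at the reactant end of the path, by 0.11 e, and than at the product end, by 0.15 e. We read the same two atoms from the reactant end of the path alone: the two largest shifts toward negative charge among the labelled atoms on the way to the transition state are C5's and O2's: 0.12 e and 0.11 e. C6 is the alkene carbon that bears the two methyl groups, and in the oxetane it sits next to the ring oxygen. The computed charges show that on the way to the transition state C6 has become more positive by 0.19 e: the largest such shift among the labelled atoms.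

The Wiberg orders of an atom's own changing bonds, summed at the reactant end of the path, then at the transition state, then at the product end: C5 (C5-C7 and C6-C5): 1.90, 1.68, 1.94, with its lowest value at the transition state; O2 (C6-O2 and C7-O2): 1.74, 1.56, 1.83, with its lowest value at the transition state; C6 (C6-O2 and C6-C5): 1.90, 1.58, 1.89, with its lowest value at the transition state.

Of every 100 labelled atoms, in the steps computed for this set as this one was, that have two or more changing bonds and are more negative at the transition state than at either end of the path, the sum of these bonds' orders is lowest at the transition state, by 0.10 or more against both ends, in 95, neither lowest nor highest by that much in 5, and highest in 0; C5 is one of the 95 with the lowest sum at the transition state; O2 is one of the 95 with the lowest sum at the transition state.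

With the reacting atoms closed into a ring of four at the transition state, we write the height of the step beside the drawing, and the calculation gives a barrier in electronic energy above the separated molecules at ωB97M-V/def2-TZVP//B3LYP-D3(BJ)/def2-SVP in the gas phase that comes to 53.1 kcal/mol.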